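In `C1CC12[CH:9]=[CH:5][CH:4]=[CH:8]2.FC[CH:2]=[O:1]>>FC[C@@H:2]1[C@@H:9]2C3(CC3)[C@@H:8]([CH:4]=[CH:5]2)[O:1]1`, C8 and C9 are the two ring carbons next to the spiro carbon of the five-membered ring, and that spiro carbon also belongs to a cyclopropane. C9 is double-bonded to C5, C8 is double-bonded to C4, and a single bond joins C4 and C5. In the other molecule, C2 is an aldehyde carbon that bears a fluoromethyl group and is double-bonded to O1. The step drawn here, read from left to right, is a hetero-Diels-Alder reaction of a diene with a heterodienophile. Two bonds form, C9-C2 and C8-O1. C2-O1 drops to a single bond. C9-C5 drops to a single bond, and so does C4-C8, while C5-C4 rises to a double bond. The reacting atoms make up a ring of six atoms in the exo transition state.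

The forecaster reasoned that a strong, polar carbon-oxygen double bond would be a poorer partner than an alkene. The forecaster thought that the fluoromethyl group would lower the carbonyl antibonding orbital and give a limited activation. The forecaster assumed that the spiro cyclopropane would slightly raise the reactivity of the diene. It reasoned that the locked ring geometry would carry no conformational penalty. The forecaster judged that the absence of a Lewis acid would leave the barrier unassisted. For the overall energy, the forecaster reasoned that trading two pi bonds for two sigma bonds would be favorable. It thought that the loss of the carbon-oxygen pi bond would cost more than the loss of an alkene pi bond. The bicyclic product with its spiro cyclopropane was expected to give back part of the gain.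

Unless the sentence names something else, read every energy as electronic energy at ωB97M-V/def2-TZVP on geometries from B3LYP-D3(BJ)/def2-SVP in the gas phase and every barrier as measured from the separated molecules. The calculation assigns the step a 21.0 kcal/mol barrier above the separated molecules, in electronic energy at ωB97M-V/def2-TZVP//B3LYP-D3(BJ)/def2-SVP in the gas phase. The blind forecast of 27.0 kcal/mol for the barrier in electronic energy above the separated molecules at ωB97M-V/def2-TZVP//B3LYP-D3(BJ)/def2-SVP in the gas phase lies 6.0 kcal/mol over the calculated value.

The same saddle point can be read at other levels of theory. One set of structures, the saddle point and the minima on both sides as optimised at B3LYP-D3(BJ)/def2-SVP, gives a barrier in electronic energy above the separated molecules in the gas phase of 16.3 kcal/mol at B3LYP-D3(BJ)/def2-SVP, 23.2 kcal/mol at B3LYP/6-31G(d), 21.5 kcal/mol at B3LYP-D3(BJ)/def2-TZVP, 18.9 kcal/mol at ωB97X-D/def2-SVP and 21.0 kcal/mol at ωB97M-V/def2-TZVP. Taking the level of the geometries as the reference, going from B3LYP-D3(BJ)/def2-SVP to B3LYP/6-31G(d)//B3LYP-D3(BJ)/def2-SVP, in electronic energy in the gas phase, raises the barrier, counted from the separated molecules, by 6.9 kcal/mol. On the same reference, going from B3LYP-D3(BJ)/def2-SVP to B3LYP-D3(BJ)/def2-TZVP//B3LYP-D3(BJ)/def2-SVP, in electronic energy in the gas phase, raises the barrier, counted from the separated molecules, by 5.2 kcal/mol, and going from B3LYP-D3(BJ)/def2-SVP to ωB97X-D/def2-SVP//B3LYP-D3(BJ)/def2-SVP, in electronic energy in the gas phase, raises the barrier, counted from the separated molecules, by 2.6 kcal/mol.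

Continuum models of a solvent come next. For acetonitrile, going from the gas phase to a conductor-like polarizable continuum model of acetonitrile at B3LYP-D3(BJ)/def2-SVP, in electronic energy, raises the barrier, counted from the separated molecules, by 1.1 kcal/mol, and going from the gas phase to the SMD (solvation model based on density) continuum model of acetonitrile at B3LYP-D3(BJ)/def2-SVP, in electronic energy, raises the barrier, counted from the separated molecules, by 2.3 kcal/mol. For toluene, going from the gas phase to the SMD (solvation model based on density) continuum model of toluene at B3LYP-D3(BJ)/def2-SVP, in electronic energy, raises the barrier, counted from the separated molecules, by 1.6 kcal/mol. Alongside it, going from the gas phase to a conductor-like polarizable continuum model of toluene at B3LYP-D3(BJ)/def2-SVP, in electronic energy, moves the barrier, counted from the separated molecules, by 0.6 kcal/mol: the two values count as about the same.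

The step leads on to the bicyclic product. The path ends with a reaction energy of -4.5 kcal/mol between the minima at the two ends of the path, in electronic energy at ωB97M-V/def2-TZVP//B3LYP-D3(BJ)/def2-SVP in the gas phase. The same path shows a reaction energy of -0.2 kcal/mol between the minima at the two ends of the path, in electronic energy at B3LYP-D3(BJ)/def2-SVP in the gas phase. The two sides show a reaction energy of -10.6 kcal/mol between the separate, relaxed molecules of the two sides, in electronic energy at ωB97M-V/def2-TZVP//B3LYP-D3(BJ)/def2-SVP in the gas phase. The blind forecast of -14.0 kcal/mol for the reaction energy in electronic energy between the separate, relaxed molecules of the two sides at ωB97M-V/def2-TZVP//B3LYP-D3(BJ)/def2-SVP in the gas phase lies 3.4 kcal/mol under the calculated value.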